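Look first at what sits on the reacting atoms. In `C[C:7]#[N+:8][O-:9]` the carbon C7 bears a methyl group and is joined to N8, which carries the formal positive charge, and O9 carries the negative one. In `O=[N+]([O-])/[CH:5]=[CH:6]/C1CC1` the alkene carbon C5 bears the nitro group and its neighbour C6 bears the cyclopropyl ring. What has to happen to reach `C[C:7]1=[N:8][O:9][C@@H:6](C2CC2)[C@@H:5]1[N+](=O)[O-]`? C7-C5 forms and O9-C6 forms. C7-N8 drops to a double bond, and C5-C6 drops to a single bond. At the transition state the reacting atoms form a ring of five atoms.

How high would you put the climb with no computer at hand? The forecaster reasoned that the nitro group pulls electron density from C5 and brings down the empty orbital of the alkene. It expected the addition to run faster than with a plain alkyl alkene. The forecaster thought that the cyclopropyl and methyl groups would change this only slightly. The barrier should therefore lie toward the bottom of the range it assumed for additions of this kind. For the reaction energy the forecaster argued that two pi bonds would be traded for two strong sigma bonds in an unstrained ring, so a strong release of energy was expected.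

Now a convention is needed: energies are given in electronic energy at ωB97M-V/def2-TZVP//B3LYP-D3(BJ)/def2-SVP in the gas phase, unless something else is named, and a barrier is counted from the separated molecules. For this saddle point the calculation finds a barrier in electronic energy above the separated molecules at ωB97M-V/def2-TZVP//B3LYP-D3(BJ)/def2-SVP in the gas phase that comes to 10.9 kcal/mol. On the height of the climb, the blind forecast of 12.0 kcal/mol for the barrier in electronic energy above the separated molecules at ωB97M-V/def2-TZVP//B3LYP-D3(BJ)/def2-SVP in the gas phase came out 1.1 kcal/mol too high, which counts as a hit. The product side comes with a reaction energy of -45.9 kcal/mol in electronic energy between the separate, relaxed molecules of the two sides at ωB97M-V/def2-TZVP//B3LYP-D3(BJ)/def2-SVP in the gas phase. The blind forecast of -42.0 kcal/mol for the reaction energy in electronic energy between the separate, relaxed molecules of the two sides at ωB97M-V/def2-TZVP//B3LYP-D3(BJ)/def2-SVP in the gas phase came out 3.9 kcal/mol too high.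

From where else can you count? The two partners form a complex on their way in, and from that zero the same saddle point has a barrier in electronic energy above the complex of the two partners at ωB97M-V/def2-TZVP//B3LYP-D3(BJ)/def2-SVP in the gas phase that comes to 18.9 kcal/mol. At the level of the geometry itself, counted from the complex of the two partners the barrier in electronic energy at B3LYP-D3(BJ)/def2-SVP in the gas phase is 11.2 kcal/mol higher than counted from the separated molecules. The depth of the complex is no sharp number here: in a double-zeta basis close partners borrow each other's basis functions, and that lowers both the complex and the transition state by a few kcal/mol against the separated molecules.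

What do other levels make of the same geometries? Side by side, with the saddle point and the minima on both sides kept as optimised at B3LYP-D3(BJ)/def2-SVP, the barrier in electronic energy above the separated molecules in the gas phase comes to 6.5 kcal/mol at B3LYP-D3(BJ)/def2-SVP, 5.6 kcal/mol at B3LYP-D3(BJ)/6-31G(d), 9.8 kcal/mol at M06-2X/6-31G(d), 14.0 kcal/mol at ωB97X-D/def2-TZVP and 10.9 kcal/mol at ωB97M-V/def2-TZVP. Against the geometry's own level, going from B3LYP-D3(BJ)/def2-SVP to B3LYP-D3(BJ)/6-31G(d)//B3LYP-D3(BJ)/def2-SVP, in electronic energy in the gas phase, moves the barrier, counted from the separated molecules, by 0.9 kcal/mol, which counts as about the same. Changing the functional, going from B3LYP-D3(BJ)/def2-SVP to M06-2X/6-31G(d)//B3LYP-D3(BJ)/def2-SVP, in electronic energy in the gas phase, raises the barrier, counted from the separated molecules, by 3.3 kcal/mol. Finally, going from B3LYP-D3(BJ)/def2-SVP to ωB97X-D/def2-TZVP//B3LYP-D3(BJ)/def2-SVP, in electronic energy in the gas phase, raises the barrier, counted from the separated molecules, by 7.5 kcal/mol.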